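`CC(C)CC[C@@:3]1(F)[N:9]=[N:6]1`

You have two bonds to look for, C3-N9 and C3-N6, in this reaction: `CC(C)CC[C@@:3]1(F)[N:9]=[N:6]1>>CC(C)CC[C:3]F.[N:9]#[N:6]`. The step drawn here, read from left to right, is a loss of dinitrogen from a diazirine to a carbene. What stands on the left? One molecule, with a three-membered ring. Its ring atoms are C3, N9 and N6. Besides the two nitrogens, C3 carries a fluorine atom and an isopentyl group. And on the right? You now see two molecules. One is the carbene, in which C3 has two neighbours, the fluorine atom and the isopentyl group. The other is dinitrogen, made up of N9 and N6. Which bonds are gone? C3-N9 and C3-N6 both break. Which are new? No pair of atoms is newly joined; N9-N6, drawn double on the left, is drawn triple on the right. The energies are electronic, in the gas phase; by reaction energy is meant the difference between the separate, relaxed molecules of the two sides; one set of geometries, optimised at B3LYP-D3(BJ)/def2-SVP, serves both levels. At B3LYP-D3(BJ)/def2-SVP this step's reaction energy is 14.2 kcal/mol; at B3LYP-D3(BJ)/def2-TZVP it is 7.2 kcal/mol, a shift of -7.0 kcal/mol. Within the class, over 107 counted steps, the median shift is -7.9 kcal/mol, with eight of ten between -8.5 kcal/mol and -7.2 kcal/mol; this step is among those counted and lies over that span. With a further step of this class in hand, take 7.9 kcal/mol off its reaction energy at B3LYP-D3(BJ)/def2-SVP to estimate the one at B3LYP-D3(BJ)/def2-TZVP, with a margin of 0.7 kcal/mol, as far as that span reaches from the median; the margin is on the shift between the two levels alone, not on how accurate either level is. This step by the rule: 14.2 kcal/mol less 7.9 kcal/mol comes to 6.3 kcal/mol, where B3LYP-D3(BJ)/def2-TZVP gives 7.2 kcal/mol; the two values lie 0.9 kcal/mol apart, outside the margin.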